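Start with the drawing. `C/[N:3]=[N+:1](\C)[N-:6]C` is a chain of three nitrogens, N3, N1 and N6, each carrying a methyl group, with a formal plus on N1 and a formal minus on N6. `C[C:8]#[C:9]C(F)(F)F` is an alkyne with a methyl group on C8 and the trifluoromethyl group on C9; in `C[C:8]#[C:9]C(F)F` the group on C9 is the difluoromethyl group. N3-C8 and N6-C9 form, and a ring of five atoms closes. The one change is a fluorine swapped for a hydrogen on the carbon attached to C9. The varied group therefore sits directly on an atom that gains a bond to N6.

The forecaster reasoned that the nitrogen ends of the chain would be rich in electrons. It reasoned that their high occupied orbital would meet the empty orbital of the alkyne. The forecaster expected the trifluoromethyl group to pull more electron density from the triple bond than the difluoromethyl group. That pull should bring the empty orbital down further and give the attacking nitrogen a better match at C9. The forecaster judged that the third fluorine would add only an increment, because its effect would pass through one saturated carbon. The forecaster expected the trifluoromethyl member to have the lower barrier and guessed a figure for the gap.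

Barriers are counted from the complex of the two partners; unless something else is named they are given in electronic energy, in the gas phase, at ωB97M-V/def2-TZVP//B3LYP-D3(BJ)/def2-SVP. As for the order of the two members, the blind forecast that the trifluoromethyl member would have the lower barrier holds: the barrier in electronic energy above the complex of the two partners at ωB97M-V/def2-TZVP//B3LYP-D3(BJ)/def2-SVP in the gas phase for the trifluoromethyl member, 17.1 kcal/mol, is lower than that for the difluoromethyl member, 18.4 kcal/mol. The blind forecast of 2.0 kcal/mol for the gap by which the trifluoromethyl member would lie below the other, both barriers taken in electronic energy above the complex of the two partners at ωB97M-V/def2-TZVP//B3LYP-D3(BJ)/def2-SVP in the gas phase, came out 0.7 kcal/mol too large, which counts as a hit. Set member against member, the barrier in electronic energy above the complex of the two partners at ωB97M-V/def2-TZVP//B3LYP-D3(BJ)/def2-SVP in the gas phase of the difluoromethyl member lies 1.3 kcal/mol above that of the trifluoromethyl member.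

Now for the saddle point itself. The bond orders are of Wiberg's kind, in the IAO basis, at B3LYP-D3(BJ)/def2-SVP. The next bond to ask about is N6-C9, on the carbon that carries the changed group, and then its partner N3-C8. N3-C8 and N6-C9 are about equally far along at the transition state of the trifluoromethyl member. Likewise, at the transition state of the difluoromethyl member, N3-C8 and N6-C9 are about equally far along. In timing along the path, the transition state is early in both members. Looking at the progress of the bonds, the two members are about the same in the mean share of their change in bond order that the two forming bonds have made, the share of its change in bond order that N3-C8 has made, the share of its change in bond order that N6-C9 has made and the synchronicity, all at the transition state.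

Both members end in the ring of five atoms, `CC1=C(C(F)(F)F)N(C)N(C)N1C` and `CC1=C(C(F)F)N(C)N(C)N1C`. At the far end of the step, the reaction energy in electronic energy between the minima at the two ends of the path at ωB97M-V/def2-TZVP//B3LYP-D3(BJ)/def2-SVP in the gas phase for the trifluoromethyl member, -49.5 kcal/mol, is lower than that for the difluoromethyl member, -47.9 kcal/mol.

One more pair of numbers is worth a look. The trifluoromethyl member shows a barrier for the trifluoromethyl member of 15.6 kcal/mol in electronic energy above the complex of the two partners at B3LYP-D3(BJ)/def2-SVP in the gas phase. The difluoromethyl member shows a barrier for the difluoromethyl member of 17.3 kcal/mol in electronic energy above the complex of the two partners at B3LYP-D3(BJ)/def2-SVP in the gas phase.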